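`Brc1ccc([NH2+:3][BH3-:7])cc1.C1CC1[N:9]=[CH2:1]`

H3-N9 and H7-C1 have to form. H3-N3 and B7-H7 have to break. That is my list, and here is the step as drawn: `Brc1ccc([NH2+:3][BH3-:7])cc1.C1CC1[N:9]=[CH2:1]>>Brc1ccc([NH:3][BH2:7])cc1.C1CC1[NH:9][CH3:1]`. As drawn, from left to right, this step is a transfer of two hydrogens from an amine borane to an imine.

I read the left side atom by atom. N3 carries the bromophenyl ring, H3, a second hydrogen and B7, and it bears a formal plus charge. B7 carries H7 and two further hydrogens, and it bears a formal minus charge. On the other molecule, N9 carries a three-membered carbon ring and is double-bonded to C1, a methylene carbon. Now the right side. The former H3 is bonded to N9. The former H7 is bonded to C1, which has become a methyl carbon. C1-N9 drops to a single bond. N3 and B7 are still joined, and both charges are gone. So H3 travels from N3 to N9, and H7 travels from B7 to C1. I commit to that map: the hydrogen on nitrogen goes to nitrogen, the hydrogen on boron goes to carbon.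

That settles the atoms. Now I turn to the calculation. The setting, unless another is named: electronic energy, B3LYP-D3(BJ)/def2-SVP, the gas phase, with a barrier measured from the complex of the two partners. The bond orders are of Wiberg's kind, in the IAO basis.

Where on the path does the transition state lie? The transition state comes at 31% of the stretch of the path in which the bonds change. Judged by how far the bond changes have come at the transition state, 35% on average (under 40% early, over 60% late), the transition state is early; the per cent of the stretch says where it lies on the way, which is another measure.

I look at the two hydrogens there: H3 between N3 and N9, H7 between B7 and C1. At 31% of the stretch of the path in which the bonds change, the electronic energy at B3LYP-D3(BJ)/def2-SVP in the gas phase is 17.7 kcal/mol above the complex of the two partners, with H3-N9 at 1.24 Å (bond order 0.49), H7-C1 at 1.81 Å (0.19), H3-N3 at 1.34 Å (0.39), B7-H7 at 1.30 Å (0.75).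

How high is that? The calculation finds a barrier of 17.7 kcal/mol at B3LYP-D3(BJ)/def2-SVP in the gas phase, in electronic energy, above the complex of the two partners. Beside it I set a barrier of 22.0 kcal/mol at ωB97M-V/def2-TZVP//B3LYP-D3(BJ)/def2-SVP in the gas phase, in electronic energy, above the complex of the two partners.

Which new bond has come further at the transition state? At the transition state, H3-N9 is further along than H7-C1. What about the two bonds at H3? H3-N3 and H3-N9 are about equally far along at the transition state. And the two bonds at H7? B7-H7 and H7-C1 are about equally far along at the transition state.

Do H3-N9 and H7-C1 change together or one after the other along the path? Along the path H7-C1 lags behind H3-N9. Where does each of the two reach its halfway mark? H3-N9 is half changed at 32% of the stretch of the path in which the bonds change, and H7-C1 is half changed at 51% of that stretch. The path has a single stage.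

The atoms to watch next are the former H3 on N9 and the former H7 on C1. At 97% of the stretch of the path in which the bonds change, the electronic energy at B3LYP-D3(BJ)/def2-SVP in the gas phase is 15.0 kcal/mol below the complex of the two partners, with H3-N9 at 1.01 Å (bond order 0.88), H7-C1 at 1.12 Å (0.87), H3-N3 at 1.99 Å (0.03), B7-H7 at 1.97 Å (0.07). From the point at 97% of that stretch the energy has 11.3 kcal/mol yet to fall to the minimum at the product end of the path. For the whole step, the calculation gives a -26.3 kcal/mol reaction energy at B3LYP-D3(BJ)/def2-SVP in the gas phase, in electronic energy, between the minima at the two ends of the path.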